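The step is drawn as `C[C:4](=[O:3])[N-:2][N+:6]#[C:8]c1ccc(Br)cc1>>C[c:4]1[o:3][c:8](-c2ccc(Br)cc2)[n:6][n:2]1`. As drawn, from left to right, this step is a ring closure of an N-acyl nitrile imine to a 1,3,4-oxadiazole. In the reactant, a methyl group sits on C4, which is doubly bonded to O3 and singly bonded to N2. N2 bears the formal negative charge and is joined to N6. N6 bears the formal positive charge and is triply bonded to C8. C8 carries a phenyl ring with a bromine atom para to C8. The reactant therefore holds an open chain of five heavy atoms, O3, C4, N2, N6 and C8, with O3 and C8 at its ends. The new bond C8-O3 forms between these two ends, so the chain closes. C4-O3 drops to a single bond. N2-C4 rises to a double bond. C8-N6, a triple bond in the reactant, is a double bond in the Kekulé drawing of the product. The product has a five-membered ring of one oxygen, two nitrogens and two carbons, and its drawing shows no formal charge. The level is B3LYP-D3(BJ)/def2-SVP throughout, and the kind of energy is electronic; no structure was relaxed in a solvent model: each such model acts on the gas-phase geometries as they are; as its zero a barrier has the reactant at its lowest located minimum. This step has a barrier of 5.9 kcal/mol in the gas phase and one of 7.3 kcal/mol in a conductor-like polarizable continuum model of acetonitrile; that makes a shift of +1.4 kcal/mol. Looking at all 134 counted steps of this class, a median shift of +1.5 kcal/mol is found, and a span of +0.6 kcal/mol to +1.9 kcal/mol for eight of ten; this step, itself counted, lies within that span. For a further step that belongs to this class, its barrier in the gas phase plus 1.5 kcal/mol stands for the one in the conductor-like model of acetonitrile; the margin that goes with the estimate is 0.9 kcal/mol, the farthest that the span runs from its median; the margin speaks of the shift alone and leaves open whether the continuum model is right; with 0.9 kcal/mol of margin on 1.5 kcal/mol, eight cases of ten share the sign of the shift, while its size runs from +0.6 kcal/mol to +1.9 kcal/mol. Carried out on this step, the rule gives 5.9 kcal/mol plus 1.5 kcal/mol, that is 7.4 kcal/mol, beside 7.3 kcal/mol computed in the conductor-like model of acetonitrile, a distance of 0.1 kcal/mol, inside the margin; without the 1.5 kcal/mol of the rule the gap is 1.4 kcal/mol.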